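Let us start with what we can read off the board. We draw the ethoxycarbonyl member as `CCOC(=O)C[C:4](=[O:9])[CH2:6][SiH3:2]>>CCOC(=O)C[C:4]([O:9][SiH3:2])=[CH2:6]` and the dimethylcarbamoyl member as `CN(C)C(=O)C[C:4](=[O:9])[CH2:6][SiH3:2]>>CN(C)C(=O)C[C:4]([O:9][SiH3:2])=[CH2:6]`. In both, Si2 carries three hydrogens and is bound to C6, a methylene end joined to the ketone carbon C4, and C4 carries O9. The silyl group moves from C6 to O9. Si2-O9 forms and Si2-C6 breaks, while C6-C4 rises to a double bond and C4-O9 drops to a single bond.

What we have changed stands further off. On its other side C4 carries a second methylene, and that methylene carries the varied group: the ester group in one member, the dimethylamide group in the other. The varied group therefore sits on no reacting atom and next to none.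

The forecaster reasoned that the group could act on the reacting atoms only inductively and through space. The forecaster judged the amide to be the weaker withdrawing group, and it reasoned that O9 would be a little richer in electrons and would attack silicon more readily. It thought the amide oxygen would also coordinate silicon at the transition state, and it expected the ester oxygen to do this less well. The forecaster concluded that the dimethylcarbamoyl member would have the lower barrier by a definite gap.

Energies are given in electronic energy at ωB97M-V/def2-TZVP//B3LYP-D3(BJ)/def2-SVP in the gas phase, unless something else is named, and a barrier is counted from the reactant at its lowest located minimum. Concerning the direction of the effect, the blind forecast that the dimethylcarbamoyl member would have the lower barrier does not hold: the barrier in electronic energy above the reactant at its lowest located minimum at ωB97M-V/def2-TZVP//B3LYP-D3(BJ)/def2-SVP in the gas phase for the dimethylcarbamoyl member, 30.3 kcal/mol, is higher than that for the ethoxycarbonyl member, 29.1 kcal/mol. The blind forecast of 1.5 kcal/mol for the gap by which the dimethylcarbamoyl member would lie below the other, both barriers taken in electronic energy above the reactant at its lowest located minimum at ωB97M-V/def2-TZVP//B3LYP-D3(BJ)/def2-SVP in the gas phase, came out 2.7 kcal/mol too large. For the pair on our board, the barrier in electronic energy above the reactant at its lowest located minimum at ωB97M-V/def2-TZVP//B3LYP-D3(BJ)/def2-SVP in the gas phase of the dimethylcarbamoyl member lies 1.2 kcal/mol above that of the ethoxycarbonyl member.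

Now we go to the transition state of each member. The chain from the varied group reaches C4, and C4 carries O9. We ask about Si2-O9, then about Si2-C6, and then about the charges on Si2, C6 and O9. By bond order is meant the Wiberg bond order in the IAO basis, by charge the IAO charge, at B3LYP-D3(BJ)/def2-SVP. The two members are about the same in the mean share of their change in bond order that the two forming and breaking bonds have made, the charge on Si2, the charge on C6, the charge on O9 and the synchronicity, all at the transition state. As for where the saddle point lies, the transition state is central in both members.

Now we turn to the far end of the step, where Si2-O9 stands and C6-C4 is drawn double, in `C=C(CC(=O)OCC)O[SiH3]` and in `C=C(CC(=O)N(C)C)O[SiH3]`. The reaction energy in electronic energy between the separate, relaxed molecules of the two sides at ωB97M-V/def2-TZVP//B3LYP-D3(BJ)/def2-SVP in the gas phase for the dimethylcarbamoyl member, -6.0 kcal/mol, is higher than that for the ethoxycarbonyl member, -7.7 kcal/mol.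

To close the board, the barrier in electronic energy above the reactant at its lowest located minimum at B3LYP-D3(BJ)/def2-SVP in the gas phase for the ethoxycarbonyl member, 33.0 kcal/mol, and that for the dimethylcarbamoyl member, 33.7 kcal/mol, are about the same.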